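The drawing of the step, `COC(=O)[C:3]1=[CH:5][C@@H:11]2[C:7](=O)[O:8][C@H:2]1[CH:6]=[C:1]2c1ccco1>>COC(=O)[c:3]1[cH:5][cH:11][c:1](-c2ccco2)[cH:6][cH:2]1.O=[C:7]=[O:8]`, places an ester group on C3 and a furan ring on C1. C3 is double-bonded to C5, and C1 is double-bonded to C6. The bridgehead C11 carries the lactone carbonyl carbon C7 and stands next to C1; the bridgehead C2 carries the ring oxygen O8 and stands next to C3. Two bonds break, C11-C7 and C2-O8, so C7 leaves with its two oxygens as carbon dioxide, and the six carbons C1, C2, C3, C5, C6 and C11 remain as a benzene ring.

The step drawn here, read from left to right, is a retro-Diels-Alder loss of carbon dioxide from the bicyclic adduct of a 2-pyrone and an alkyne.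

The forecaster reasoned that the ester and furan groups would conjugate with the new ring and stabilise the transition state. The forecaster thought that part of the character of that ring should already be present at the saddle point. The forecaster judged that the barrier should lie beneath that of a cleavage giving no benzene ring. The products were expected to lie beneath the bicyclic lactone, with the new ring and the two carbon-oxygen double bonds of carbon dioxide as the main driving force.

For the numbers that follow, barriers are counted from the reactant at its lowest located minimum; unless something else is named they are given in electronic energy, in the gas phase, at ωB97M-V/def2-TZVP//B3LYP-D3(BJ)/def2-SVP. The calculation finds a barrier in electronic energy above the reactant at its lowest located minimum at ωB97M-V/def2-TZVP//B3LYP-D3(BJ)/def2-SVP in the gas phase that comes to 19.3 kcal/mol. The blind forecast of 24.0 kcal/mol for the barrier in electronic energy above the reactant at its lowest located minimum at ωB97M-V/def2-TZVP//B3LYP-D3(BJ)/def2-SVP in the gas phase lies 4.7 kcal/mol over the calculated value.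

The kind of energy is the next thing to vary. With the vibrations of the ground state counted, the step has a barrier in electronic energy with zero-point energy above the reactant at its lowest located minimum at ωB97M-V/def2-TZVP//B3LYP-D3(BJ)/def2-SVP in the gas phase that comes to 17.5 kcal/mol. The enthalpy of activation is the heat content of the transition state minus that of the reactant, with zero-point and thermal vibrational energy included alongside the electronic energy. For this quantity the computed climb is a barrier in enthalpy above the reactant at its lowest located minimum at ωB97M-V/def2-TZVP//B3LYP-D3(BJ)/def2-SVP in the gas phase that comes to 17.6 kcal/mol. The entropy term then enters, and the step shows a barrier in free energy (harmonic, 1 atm) above the reactant at its lowest located minimum at ωB97M-V/def2-TZVP//B3LYP-D3(BJ)/def2-SVP in the gas phase that comes to 17.3 kcal/mol. A change of standard state brings a barrier in free energy (harmonic, 1 M) above the reactant at its lowest located minimum at ωB97M-V/def2-TZVP//B3LYP-D3(BJ)/def2-SVP in the gas phase that comes to 17.3 kcal/mol. A change in the treatment of the low modes brings a barrier in free energy (low modes after Grimme, 1 atm) above the reactant at its lowest located minimum at ωB97M-V/def2-TZVP//B3LYP-D3(BJ)/def2-SVP in the gas phase that comes to 17.4 kcal/mol. With both changes in place, the calculation has a barrier in free energy (low modes after Grimme, 1 M) above the reactant at its lowest located minimum at ωB97M-V/def2-TZVP//B3LYP-D3(BJ)/def2-SVP in the gas phase that comes to 17.4 kcal/mol.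

The count can also start from the end of the path itself, which gives a barrier in electronic energy above the minimum at the reactant end of the path at ωB97M-V/def2-TZVP//B3LYP-D3(BJ)/def2-SVP in the gas phase that comes to 18.2 kcal/mol.

The step leads to the benzene ring and carbon dioxide. The path ends with a reaction energy in electronic energy between the minima at the two ends of the path at ωB97M-V/def2-TZVP//B3LYP-D3(BJ)/def2-SVP in the gas phase that comes to -47.0 kcal/mol. The geometry method has a reaction energy in electronic energy between the minima at the two ends of the path at B3LYP-D3(BJ)/def2-SVP in the gas phase that comes to -51.7 kcal/mol. The relaxed products have a reaction energy in electronic energy between the separate, relaxed molecules of the two sides at ωB97M-V/def2-TZVP//B3LYP-D3(BJ)/def2-SVP in the gas phase that comes to -42.8 kcal/mol. The blind forecast of -55.0 kcal/mol for the reaction energy in electronic energy between the separate, relaxed molecules of the two sides at ωB97M-V/def2-TZVP//B3LYP-D3(BJ)/def2-SVP in the gas phase lies 12.2 kcal/mol under the calculated value.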